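`[CH2:9]=[S+:2][O-:3].C1C[CH:1]=[CH:7]C1`

Two bonds have to be made, C9-C1 and O3-C7, in the reaction as drawn: `[CH2:9]=[S+:2][O-:3].C1C[CH:1]=[CH:7]C1>>C1C[C@H:1]2[CH2:9][S:2][O:3][C@H:7]2C1`. As drawn, from left to right, this step is a 1,3-dipolar cycloaddition of a sulfine (a thiocarbonyl oxide) to an alkene.

What are you looking at on the left? The sulfine `[CH2:9]=[S+:2][O-:3]` is a chain of three heavy atoms: C9, S2 and O3. C9 is a methylene end with two hydrogens, and a double bond joins it to S2. S2 carries the formal positive charge and bears no hydrogen. O3, at the other end of the chain, carries the formal negative charge. The partner `[CH:7]1=[CH:1]CCC1` is cyclopentene, a ring of five carbons. Its double bond joins C1 and C7, each with one hydrogen, and the remaining three ring atoms are methylene groups. C1 and C7 carry no substituent beyond the ring itself.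

Which end goes where? C9 joins C1, and O3 joins C7. No bond is drawn as broken. C9-S2 drops to a single bond, and C1-C7 drops to a single bond. What about S2-O3? It is drawn single on both sides of the arrow. At the saddle point the reacting atoms form a ring of five atoms, and the transition state is exo.

What is new in the product, `C1C[C@H:1]2[CH2:9][S:2][O:3][C@H:7]2C1`? A second ring of five atoms, made up of C1, C9, S2, O3 and C7, is fused to the carbocycle along C1-C7. C1 now bears the methylene C9 and C7 bears O3, and each is drawn as a stereocentre with its one hydrogen. S2 and O3 are now neutral.

Both barriers are electronic energies in the gas phase, counted from the separated molecules, on geometries from B3LYP-D3(BJ)/def2-SVP. At B3LYP-D3(BJ)/def2-SVP this step's barrier is 7.4 kcal/mol, at ωB97M-V/def2-TZVP 18.0 kcal/mol: a move by +10.6 kcal/mol. The class's own record, 423 steps computed alike: a median move of +11.7 kcal/mol, eight of ten from +10.7 kcal/mol to +12.6 kcal/mol: this step lies under the lower end of that span. For a next step of this class computed alike: add the class's median to the barrier at B3LYP-D3(BJ)/def2-SVP and allow for 1.0 kcal/mol: so near the sum came to the barrier at ωB97M-V/def2-TZVP in eight of ten or more of these steps. For this step the sum is 19.1 kcal/mol and the barrier at ωB97M-V/def2-TZVP 18.0 kcal/mol: 1.1 kcal/mol apart, outside the allowance.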